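`C[C:2](=[CH2:3])[CH2:9][O:1][S@@:7](=O)c1ccc(Br)cc1`

How much does a barrier respond when you swap the group on S7, an atom that gains a bond in the very step you are watching?

Start with the drawing. Here is the 4-bromophenyl member, with labels on the reacting atoms: `C[C:2](=[CH2:3])[CH2:9][O:1][S@@:7](=O)c1ccc(Br)cc1>>C[C:2]([CH2:3][S:7](=O)(c1ccc(Br)cc1)=[O:1])=[CH2:9]`. Read the left side. S7 carries the aryl ring, a double-bonded oxygen and O1. O1 is tied to the methylene C9, C9 is joined to C2, and C2 is double-bonded to the methylene end C3. What has to happen? C3-S7 forms and C9-O1 breaks. In the same step, C2-C9 rises to a double bond, C3-C2 drops to a single bond and O1-S7 rises to a double bond. At the transition state, the reacting atoms C3, C2, C9, O1 and S7 form a ring of five atoms.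

Now look at the partner: `[CH2:3]=[C:2](C)[CH2:9][O:1][S@:7](=O)c1ccc([N+](=O)[O-])cc1`. Compare it atom by atom and you find one change: the group on S7 is 4-nitrophenyl where the other member has 4-bromophenyl. The change stands directly on the atom that receives C3.

What is open? How far apart do the two barriers lie? What happens at the bond that S7 is gaining, and at C9-O1, one atom removed from S7? Where does each member end?

Take the barriers to begin with. Before any energy, note that the level is ωB97M-V/def2-TZVP//B3LYP-D3(BJ)/def2-SVP in the gas phase, the energies are given in electronic energy and a barrier is counted from the reactant at its lowest located minimum, unless something else is named. How far apart are they? Going from the 4-nitrophenyl member to the 4-bromophenyl member raises the barrier in electronic energy above the reactant at its lowest located minimum at ωB97M-V/def2-TZVP//B3LYP-D3(BJ)/def2-SVP in the gas phase by 1.2 kcal/mol, from 37.5 kcal/mol to 38.7 kcal/mol.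

Now turn to the transition states. Bond orders are Wiberg bond orders in the IAO basis, at B3LYP-D3(BJ)/def2-SVP. Begin at S7, where the group sits, and ask about C3-S7. Then pair it with C9-O1, and ask which of the two has come further in each member. Take the 4-bromophenyl member: at the transition state of the 4-bromophenyl member, C9-O1 is further along than C3-S7. Now the 4-nitrophenyl member: at the transition state of the 4-nitrophenyl member, C9-O1 is further along than C3-S7. What do you see when you set the two side by side, bond by bond? The two members are about the same in the mean share of their change in bond order that the two forming and breaking bonds have made, the share of its change in bond order that C3-S7 has made, the share of its change in bond order that C9-O1 has made and the synchronicity, all at the transition state. And where does each transition state lie along the path? The transition state is central in both members.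

Where does the step end? In the product `[CH2:9]=[C:2](C)[CH2:3][S:7](=O)(=[O:1])c1ccc(Br)cc1`, S7 is bonded to C3 and to both oxygens, and C2 is double-bonded to C9. For the energy of that end point, the reaction energy in electronic energy between the reactant and the product, each at its lowest located minimum at ωB97M-V/def2-TZVP//B3LYP-D3(BJ)/def2-SVP in the gas phase for the 4-nitrophenyl member, -10.2 kcal/mol, and that for the 4-bromophenyl member, -11.0 kcal/mol, are about the same.

Lay one more comparison beside the barrier change you met above: the barrier in electronic energy above the reactant at its lowest located minimum at B3LYP-D3(BJ)/def2-SVP in the gas phase for the 4-nitrophenyl member, 36.0 kcal/mol, and that for the 4-bromophenyl member, 36.5 kcal/mol, are about the same.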